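Let us start with the bonds that have to be made and broken, and you can read them off the labels of this reaction: `C1CC1[NH2+:1][BH3-:4].C/[N:8]=[CH:6]/c1ccoc1>>C1CC1[NH:1][BH2:4].C[NH:8][CH2:6]c1ccoc1`. As drawn, from left to right, this step is a transfer of two hydrogens from an amine borane to an imine. Which bonds are they? H1-N8 and H4-C6 form, while H1-N1 and B4-H4 break. What does each molecule bring to the step? In the amine borane, N1 carries a cyclopropyl group, H1, one further hydrogen and B4, and it has a formal plus charge. B4 carries three hydrogens, H4 among them, and it has a formal minus charge. In the imine, N8 bears a methyl group and is joined to C6 by a double bond. C6 bears one hydrogen and a furan ring, attached through a ring carbon that has no bond to the ring oxygen. And what is new on the product side? C6-N8 drops to a single bond, N8 now bears the former H1, and C6 now bears two hydrogens, the former H4 being one of them. In the other product, N1 bears a single hydrogen, B4 bears two, and you will find neither formal charge on these two atoms. The class here is one where two molecules meet at the saddle point; the barriers stand above the separated molecules, and B3LYP-D3(BJ)/def2-SVP supplied energies, geometries and harmonic frequencies, for ideal gases at 298.15 K, 1 atm each. A free energy of activation holds more than the electronic barrier: the changes in zero-point energy and thermal enthalpy, and the entropy change times minus the temperature. This step's barrier goes from 8.4 kcal/mol in electronic energy to 17.6 kcal/mol in free energy: by +9.2 kcal/mol. Two molecules become one unit at the saddle point, so free motion turns into vibration: the entropy term alone comes to +12.1 kcal/mol. 122 steps counted for the class: a median correction of +10.4 kcal/mol, four in five between +9.2 kcal/mol and +11.7 kcal/mol; this step's correction lies at the lower end of that range. Expect a further step's barrier in free energy to be its electronic barrier plus 10.4 kcal/mol, with a margin of 1.3 kcal/mol, as in at least four of five counted steps of the class. On this step the rule predicts 18.8 kcal/mol, the calculation finds 17.6 kcal/mol, 1.2 kcal/mol away, inside the margin. On the same geometries the more reliable ωB97M-V/def2-TZVP gives this step an electronic barrier of 15.6 kcal/mol.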